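`C=C1O[CH:4]1[OH:2].O=[C:3]=[NH:6]`

C4-H4 breaks and O2-H2 breaks; C3-H4 forms and N6-H2 forms. C4-O2 rises to a double bond, and C3-N6 drops to a single bond. So two hydrogens change partners in this step: H4 passes from C4 to C3, and H2 passes from O2 to N6.

What do these changes make of the two molecules? In `C=C1O[CH:4]1[OH:2]`, C4 belongs to a ring of three atoms and carries the hydroxyl group of O2. That ring stays intact in `C=C1O[C:4]1=[O:2]`, where C4 has become a carbonyl carbon. The partner `[NH:6]=[C:3]=O` takes up both hydrogens and becomes `[NH2:6][CH:3]=O`, with the former H4 on C3 and the former H2 on N6.

What shape does the path pass through? At the saddle point, C4, H4, C3, N6, H2 and O2 form a ring of six atoms. The saddle point and the minima on both sides were optimised at B3LYP-D3(BJ)/def2-SVP, and each further level below is a single point on those geometries.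

How high is this saddle point at the level of its own geometry, and what does the step release or cost there? Energies are given in electronic energy at B3LYP-D3(BJ)/def2-SVP in the gas phase, unless something else is named, and a barrier is counted from the separated molecules. The calculation finds a 32.4 kcal/mol barrier in electronic energy above the separated molecules at B3LYP-D3(BJ)/def2-SVP in the gas phase. For the step as a whole, the figure is a reaction energy in electronic energy between the separate, relaxed molecules of the two sides at B3LYP-D3(BJ)/def2-SVP in the gas phase that comes to -2.0 kcal/mol.

What changes if the name of the level loses its dispersion term and the basis set stays as it is? This single point gives a 35.5 kcal/mol barrier in electronic energy above the separated molecules at B3LYP/def2-SVP//B3LYP-D3(BJ)/def2-SVP in the gas phase. The two sides of the step then stand at a reaction energy in electronic energy between the separate, relaxed molecules of the two sides at B3LYP/def2-SVP//B3LYP-D3(BJ)/def2-SVP in the gas phase that comes to -2.2 kcal/mol. Set against B3LYP-D3(BJ)/def2-SVP, B3LYP/def2-SVP//B3LYP-D3(BJ)/def2-SVP raises the barrier, counted from the separated molecules, by 3.2 kcal/mol, both in electronic energy in the gas phase.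

What number comes out when functional and basis set are both replaced? Here the saddle point stands at a 44.7 kcal/mol barrier in electronic energy above the separated molecules at M06-2X/def2-TZVP//B3LYP-D3(BJ)/def2-SVP in the gas phase. The step itself comes out as a reaction energy in electronic energy between the separate, relaxed molecules of the two sides at M06-2X/def2-TZVP//B3LYP-D3(BJ)/def2-SVP in the gas phase that comes to 2.6 kcal/mol. Set against B3LYP-D3(BJ)/def2-SVP, M06-2X/def2-TZVP//B3LYP-D3(BJ)/def2-SVP raises the barrier, counted from the separated molecules, by 12.4 kcal/mol, both in electronic energy in the gas phase.

And with another functional on that same basis set? The last single point yields a 43.6 kcal/mol barrier in electronic energy above the separated molecules at ωB97M-V/def2-TZVP//B3LYP-D3(BJ)/def2-SVP in the gas phase. For the two sides of the step there is a reaction energy in electronic energy between the separate, relaxed molecules of the two sides at ωB97M-V/def2-TZVP//B3LYP-D3(BJ)/def2-SVP in the gas phase that comes to 0.3 kcal/mol. Set against B3LYP-D3(BJ)/def2-SVP, ωB97M-V/def2-TZVP//B3LYP-D3(BJ)/def2-SVP raises the barrier, counted from the separated molecules, by 11.2 kcal/mol, both in electronic energy in the gas phase.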